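The starting material is a six-membered ring with an ester group built into it, and the reaction as drawn is `Cc1ccc([C:6]2=[CH:2][CH2:9][O:8][C:1](=O)[CH2:5]2)cc1>>Cc1ccc([C:6]([CH:2]=[CH2:9])=[CH2:5])cc1.O=[C:1]=[O:8]`. Begin at C6: it carries the para-tolyl group and is double-bonded to C2, which holds one hydrogen. C6 is also bonded to C5, a methylene carbon that stands between C6 and the carbonyl carbon C1. On the other side of the ring, C2 is bonded to C9, another methylene carbon, and C9 is bonded to the ring oxygen O8. O8 is bonded to C1, which also carries the carbonyl oxygen.

Now read across the arrow. Two bonds break: C5-C1 and C9-O8. These are the two ring bonds that tie the ester unit to the carbon chain. The ester carbon and its two oxygens leave as carbon dioxide, `O=[C:1]=[O:8]`. The four carbons C5, C6, C2 and C9 stay behind as an open chain, the diene `[CH2:9]=[CH:2][C:6](=[CH2:5])c1ccc(C)cc1`, with the para-tolyl group on C6. In that chain, C5-C6 rises to a double bond, C2-C9 rises to a double bond, and C6-C2 drops to a single bond. In the departing fragment, O8-C1 rises to a double bond, and C1 ends up with a double bond to each oxygen. The para-tolyl ring and its methyl group are the same on both sides of the arrow.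

Energies are electronic, at B3LYP-D3(BJ)/def2-SVP; the barrier is counted from the minimum at the reactant end of the path; each number in a solvent rests on single points at the gas-phase geometries and is set against the gas phase; 0.5 kcal/mol or less counts as about the same. The calculation gives this step a barrier of 38.0 kcal/mol in the gas phase. In the conductor-like model acetonitrile lowers the barrier by 3.9 kcal/mol and toluene lowers it by 2.0 kcal/mol. In SMD acetonitrile lowers the barrier by 2.8 kcal/mol and toluene lowers it by 1.2 kcal/mol. The two continuum models part most for acetonitrile: SMD gives a barrier 1.1 kcal/mol higher than the conductor-like model. Charges are IAO charges. The labelled atoms are the carbonyl carbon C1, the ring oxygen O8, the methylene carbons C5 and C9, and the alkene carbons C2 and C6; at them C5-C1 and C9-O8 break, C5-C6, C2-C9 and O8-C1 rise to double bonds, and C6-C2 drops to a single bond. At the transition state the labelled atoms bear 0.28 e more charge, signs aside, than at the reactant end of the path. In every 100 of the 2,962 steps computed alike whose labelled atoms bear over 0.10 e more charge, signs aside, at the transition state, acetonitrile in the conductor-like model lowers the barrier in 71, raises it in 9 and leaves it about the same in 20: this step belongs to the 71 with the lower barrier; in SMD acetonitrile lowers this step's barrier.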